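`C[C:1]#[CH:8].C1CC1[S:9][OH:2]>>C/[CH:1]=[CH:8]/[S@:9](C1CC1)=[O:2]`

`C[C:1]#[CH:8].CC(C)(C)[S:9][OH:2]>>CC(C)(C)[S@:9](/[CH:8]=[CH:1]/C)=[O:2]`

As drawn, from left to right, either reaction is a syn addition of a sulfenic acid to an alkyne over five centres, giving the vinyl sulfoxide.

A single change separates the two reactions: the group on S9, which is a cyclopropyl group in the cyclopropyl member and a tert-butyl group in the tert-butyl member. Both members share the alkyne, propyne `[CH:8]#[C:1]C`, whose C1 carries the methyl group and whose terminal C8 carries a hydrogen. The other reactant is a sulfenic acid, `[OH:2][S:9]C1CC1` in the cyclopropyl member and `CC(C)(C)[S:9][OH:2]` in the tert-butyl member, with S9 bonded to O2 and O2 bonded to H2. In both members, C1-H2 and C8-S9 form and O2-H2 breaks. C1-C8, drawn triple in propyne, is drawn double in the products, and O2-S9 goes from single to double as drawn. The changed group stands directly on S9, an atom that gains a bond, and none of its own bonds forms or breaks. The products are the vinyl sulfoxides `C/[CH:1]=[CH:8]/[S@@:9](=[O:2])C1CC1` and `C/[CH:1]=[CH:8]/[S@:9](=[O:2])C(C)(C)C`, in which O2 remains on S9.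

Gaps of 1.0 kcal/mol or less are left uncalled; electronic energy and the gas phase apply to every barrier here; both members' barriers are counted from the separated molecules; the energies at both levels rest on the geometries optimised at B3LYP-D3(BJ)/def2-SVP.

At M06-2X/def2-TZVP, the cyclopropyl member has a barrier of 19.2 kcal/mol and the tert-butyl member one of 18.2 kcal/mol; the gap, 1.0 kcal/mol, is too close to call.

The cyclopropyl member comes to a barrier of 19.0 kcal/mol at ωB97M-V/def2-TZVP, the tert-butyl member to one of 17.7 kcal/mol; the gap is 1.3 kcal/mol, and the lower barrier is the tert-butyl member's.

With the change of level the cyclopropyl member's barrier moves by -0.2 kcal/mol and the tert-butyl member's by -0.5 kcal/mol; with its sign, as the tert-butyl member's barrier less the cyclopropyl member's, the gap reads -1.0 kcal/mol and then -1.3 kcal/mol: a move of 0.3 kcal/mol.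

For the 279 pairs counted in this class, which 200 reactions make up, 0.7 kcal/mol is the median size of a barrier's move and 0.2 kcal/mol that of a gap's; eight of ten gaps move by 0.5 kcal/mol or less; the order that is called at M06-2X/def2-TZVP, in 136 pairs, stands at ωB97M-V/def2-TZVP in 125, is turned round in none and is too close to call in 11; this pair is one of those counted.

If a further pair of this class is in question, carry the gap over from M06-2X/def2-TZVP to ωB97M-V/def2-TZVP unchanged and allow 0.5 kcal/mol, which covers eight cases of ten; against a gap's 0.2 kcal/mol, a barrier's own median move is 0.7 kcal/mol: twice as much or more; these numbers leave aside how near either level comes to the truth.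

The gap of this pair moves by 0.3 kcal/mol, which lies within the 0.5 kcal/mol that covers eight cases of ten; too close to call at M06-2X/def2-TZVP, the pair's order is called at ωB97M-V/def2-TZVP: the tert-butyl member has the lower barrier.

How often such an estimate holds was counted on some computed cases of the class; for further cases it may hold less often.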